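Look at what is drawn, class. Here is the ethoxycarbonyl member: `CCOC(=O)[CH2:6][C@@H:4](CC)[O:1][C:7](SC)=[S:2]>>CCOC(=O)/[CH:6]=[CH:4]\CC.CS[C:7](=[O:1])[SH:2]`. C4 carries an ethyl group and the oxygen O1, and O1 is bonded to C7, which holds the thiocarbonyl sulfur S2. C6, next to C4, carries H6 and the ethoxycarbonyl group. The trifluoromethyl member, `CC[C@H:4]([CH2:6]C(F)(F)F)[O:1][C:7](=[S:2])SC`, has a trifluoromethyl group on C6 in that place, and that is the one change.

What has to happen? At the transition state the reacting atoms form a ring of six atoms. H6-S2 forms, while H6-C6 and C4-O1 break. C6-C4 and O1-C7 rise to double bonds, and C7-S2 drops to a single bond. The changed group thus sits on an atom that loses a bond, right beside C4, which loses a bond too.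

What would you expect from the structures alone? The forecaster reasoned that C6 should carry partial negative character as H6 moves away. It reasoned that the ester carbonyl would stabilize that character and that the ester would conjugate with the forming double bond. The forecaster thought that a trifluoromethyl group would acidify H6 only inductively and offer no such conjugation. It argued that the same inductive pull would work against positive character at C4. The forecaster expected the ester member to have the lower barrier, and it also guessed a size for the gap.

Now the barriers. Energies are given in electronic energy at ωB97M-V/def2-TZVP//B3LYP-D3(BJ)/def2-SVP in the gas phase and a barrier is counted from the reactant at its lowest located minimum, unless something else is named. The blind forecast that the ethoxycarbonyl member would have the lower barrier holds: the barrier in electronic energy above the reactant at its lowest located minimum at ωB97M-V/def2-TZVP//B3LYP-D3(BJ)/def2-SVP in the gas phase for the ethoxycarbonyl member, 41.8 kcal/mol, is lower than that for the trifluoromethyl member, 45.1 kcal/mol. How wide is the gap? The barrier in electronic energy above the reactant at its lowest located minimum at ωB97M-V/def2-TZVP//B3LYP-D3(BJ)/def2-SVP in the gas phase of the ethoxycarbonyl member lies 3.3 kcal/mol below that of the trifluoromethyl member. The blind forecast of 4.0 kcal/mol for the gap by which the ethoxycarbonyl member would lie below the other, both barriers taken in electronic energy above the reactant at its lowest located minimum at ωB97M-V/def2-TZVP//B3LYP-D3(BJ)/def2-SVP in the gas phase, came out 0.7 kcal/mol too large, which counts as a hit.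

Now step inside each transition state. By bond order is meant the Wiberg bond order in the IAO basis, at B3LYP-D3(BJ)/def2-SVP. The transition state is central in both members. Begin at the changed carbon: how far have H6-C6 and H6-S2 come? The two members are about the same in the mean share of their change in bond order that the three forming and breaking bonds have made, the share of its change in bond order that H6-S2 has made, the share of its change in bond order that H6-C6 has made and the synchronicity, all at the transition state. H6-C6 and H6-S2 are about equally far along at the transition state of the trifluoromethyl member.

Turn to C4-O1, the bond at the neighbour of the changed carbon. C4-O1 has made 65% of its change in bond order at the transition state of the ethoxycarbonyl member, while C4-O1 has made 70% of its change in bond order at the transition state of the trifluoromethyl member. Set that bond beside H6-C6 in each member. C4-O1 is further along than H6-C6 at the transition state of the ethoxycarbonyl member, and C4-O1 is further along than H6-C6 at the transition state of the trifluoromethyl member. At the transition state of the trifluoromethyl member, C4-O1 is further along than H6-S2.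

Where does the step end? The reaction energy in electronic energy between the separate, relaxed molecules of the two sides at ωB97M-V/def2-TZVP//B3LYP-D3(BJ)/def2-SVP in the gas phase for the ethoxycarbonyl member, 15.3 kcal/mol, is lower than that for the trifluoromethyl member, 17.3 kcal/mol. Finally, the barrier in electronic energy above the reactant at its lowest located minimum at B3LYP-D3(BJ)/def2-SVP in the gas phase for the ethoxycarbonyl member, 36.6 kcal/mol, is lower than that for the trifluoromethyl member, 38.8 kcal/mol.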